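`c1cncc([C:4]2(c3cccnc3)[N:9]=[N:6][CH2:8][S:1]2)c1`

You have to break C8-N6 and N9-C4 in this reaction: `c1cncc([C:4]2(c3cccnc3)[N:9]=[N:6][CH2:8][S:1]2)c1>>c1cncc([C-:4](c2cccnc2)[S+:1]=[CH2:8])c1.[N:9]#[N:6]`. As drawn, from left to right, this step is a loss of dinitrogen from a 2,5-dihydro-1,3,4-thiadiazole to a reactive thiocarbonyl ylide, which goes on to a thiirane in the Barton-Kellogg olefination. Is any bond made between atoms that were apart? None is. What are you looking at on the left? A five-membered ring of C4, N9, N6, C8 and S1, with a double bond between N6 and N9. Its sulfur, S1, is joined to both ring carbons. What sits at the reacting atoms? C8 is a methylene carbon, with two hydrogens beside its ring bonds. C4 carries no hydrogen: it bears two pyridine rings, each attached through a ring carbon with one carbon between it and the ring nitrogen. N6 and N9 carry no substituent, and each has only its ring neighbours. How many molecules stand on the right? Two. The nitrogen pair departs as dinitrogen, in which N6-N9 rises to a triple bond. The other product is an open chain with S1 at its centre: C8-S1 rises to a double bond, S1 bears a formal positive charge, and C4 bears a formal negative charge beside its two pyridine rings. Geometries from B3LYP-D3(BJ)/def2-SVP; on them electronic energies in the gas phase, barriers from the reactant at its lowest located minimum. Between M06-2X/def2-TZVP and ωB97M-V/def2-TZVP this step's barrier moves by +2.5 kcal/mol: from 22.0 kcal/mol to 24.5 kcal/mol. In its class 36 steps are computed alike, median move +1.8 kcal/mol; eight of ten of those steps lie between +1.2 kcal/mol and +2.5 kcal/mol: this step lies at the upper edge of that span. Take the barrier at M06-2X/def2-TZVP of a next step computed alike and add the median of its class; the barrier at ωB97M-V/def2-TZVP should lie within 0.7 kcal/mol of that: of the steps counted, eight of ten or more bear that out. This step's own two misses: 2.5 kcal/mol with nothing added, 0.7 kcal/mol with the median added (23.8 kcal/mol against 24.5 kcal/mol); the second is within the allowance. This step belongs to the 36 steps counted.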